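Let us start with what is drawn on the board. One reaction is `CC[C:6](C)=[N+:4]=[N-:7].FC(F)(F)OC[C:1]#[CH:5]>>CC[C@:6]1(C)[N:4]=[N:7][CH:5]=[C:1]1COC(F)(F)F` and the other is `CC[C:6](C)=[N+:4]=[N-:7].CCCC[C:1]#[CH:5]>>CCCC[C:1]1=[CH:5][N:7]=[N:4][C@@:6]1(C)CC`. The diazo partner `CC[C:6](C)=[N+:4]=[N-:7]` is the same in both, with an ethyl and a methyl group on the diazo carbon C6. Both alkynes are terminal: C5 carries a hydrogen, and C1 carries a methylene. C6-C1 and N7-C5 form, and a ring of five atoms closes. C6-N4 drops to a single bond, and the triple bond C1-C5 is drawn double in the ring.

The one change sits on that methylene. It bears a trifluoromethoxy group in one alkyne and a propyl group in the other, and we name the two members after these groups. The varied group is therefore one carbon away from C1, an atom that gains a bond.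

The forecaster reasoned that the diazo partner would push electron density toward C1. It reasoned that the trifluoromethoxy group would pull density through the methylene. The forecaster expected C1 to become more electron-poor, and it argued that this should lower the barrier. The forecaster thought the effect should arrive at the very carbon that C6 attacks. The forecaster expected the trifluoromethoxy member to have the lower barrier, and it guessed a size for the gap.

Unless something else is named, barriers are counted from the separated molecules and given in electronic energy, in the gas phase, at ωB97M-V/def2-TZVP//B3LYP-D3(BJ)/def2-SVP. The blind forecast that the trifluoromethoxy member would have the lower barrier holds: the barrier in electronic energy above the separated molecules at ωB97M-V/def2-TZVP//B3LYP-D3(BJ)/def2-SVP in the gas phase for the trifluoromethoxy member, 9.6 kcal/mol, is lower than that for the propyl member, 14.3 kcal/mol. As for the size of the gap, the blind forecast of 1.5 kcal/mol for the gap by which the trifluoromethoxy member would lie below the other, both barriers taken in electronic energy above the separated molecules at ωB97M-V/def2-TZVP//B3LYP-D3(BJ)/def2-SVP in the gas phase, came out 3.2 kcal/mol too small. Taken from one member to the other, the calculation has it that the barrier in electronic energy above the separated molecules at ωB97M-V/def2-TZVP//B3LYP-D3(BJ)/def2-SVP in the gas phase of the propyl member lies 4.7 kcal/mol above that of the trifluoromethoxy member. Beside that we write the same pair at the level of the geometries: the barrier in electronic energy above the separated molecules at B3LYP-D3(BJ)/def2-SVP in the gas phase for the trifluoromethoxy member, 6.2 kcal/mol, is lower than that for the propyl member, 11.3 kcal/mol.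

Now we go to the transition states. By bond order is meant the Wiberg bond order in the IAO basis, by charge the IAO charge, at B3LYP-D3(BJ)/def2-SVP. We take up the two forming bonds, C6-C1 and N7-C5. C6-C1 and N7-C5 are about equally far along at the transition state of the trifluoromethoxy member. For the position on the path, the transition state is early in both members. The two members are about the same in the mean share of their change in bond order that the two forming bonds have made, the charge on C6, the charge on N7 and the synchronicity, all at the transition state.

What remains are the two alkyne carbons and the end of the step. Let us look at C1, the atom that carries the methylene in both members. In the calculation, the charge on C1 at the transition state of the propyl member, -0.07 e, is more positive than that at the transition state of the trifluoromethoxy member, -0.10 e. Then we move along the alkyne to the terminal carbon, where the charge on C5 at the transition state of the trifluoromethoxy member, -0.22 e, is more positive than that at the transition state of the propyl member, -0.26 e. We also want to see where the step ends, with the ring closed. Once the ring stands, the reaction energy in electronic energy between the separate, relaxed molecules of the two sides at ωB97M-V/def2-TZVP//B3LYP-D3(BJ)/def2-SVP in the gas phase for the propyl member, -60.5 kcal/mol, is higher than that for the trifluoromethoxy member, -62.9 kcal/mol.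

One question is left for the board. Which charge at the transition state goes with the barrier in this pair?

In this pair the lower barrier in electronic energy above the separated molecules at ωB97M-V/def2-TZVP//B3LYP-D3(BJ)/def2-SVP in the gas phase goes with the less negative charge on C5 at the transition state.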